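Bonds to make and break, by label, in this drawing: `O=[C:3]=[CH:5]Cl.N#Cc1cccc([CH:4]=[O:2])c1>>N#Cc1cccc([C@@H:4]2[C@@H:5](Cl)[C:3](=O)[O:2]2)c1`. As drawn, from left to right, this step is a [2+2] cycloaddition of a ketene with a carbonyl compound to a beta-lactone.

Notes on the left side. In the ketene `O=[C:3]=[CH:5]Cl`, C3 is the central carbon of the two adjacent double bonds, and C5-C3 is the one of that pair that takes part. The chlorine stands on C5, next to one hydrogen. The other molecule, `N#Cc1cccc([CH:4]=[O:2])c1`, is an aromatic aldehyde: C4 is the aldehyde carbon, O2 is its oxygen, and the benzene ring carries a cyano group meta to C4.

Right side: `N#Cc1cccc([C@@H:4]2[C@@H:5](Cl)[C:3](=O)[O:2]2)c1`, a single molecule. Its lactone ring has four members.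

Now the bond bookkeeping. Two bonds form. C5-C4 is a new carbon-carbon bond, joining the chlorine-bearing end of the ketene to the aldehyde carbon. C3-O2 is a new bond from the central ketene carbon to the aldehyde oxygen, and C3 ends up as the lactone carbonyl carbon. No bond vanishes outright: C5-C3 drops to a single bond, and C4-O2 drops to a single bond.

Worth remembering about the substituents: the cyanophenyl group on C4 and the chlorine on C5 now stand on adjacent ring atoms. C4 and C5 are both drawn as stereocentres in the product, each with its configuration written out.

The class is one in which two molecules become one; both reaction energies are differences between the separate, relaxed molecules of the two sides, product side less reactant side; a single level serves throughout, B3LYP-D3(BJ)/def2-SVP in the gas phase, for geometries and harmonic frequencies too; free energies are for ideal gases at 298.15 K, each species at 1 atm. The electronic reaction energy of this step, -33.1 kcal/mol, becomes -16.3 kcal/mol in free energy: the correction amounts to +16.8 kcal/mol. The entropy term alone comes to +13.6 kcal/mol: the product is one molecule where two moved and turned freely, and that motion is now vibration; zero-point energy and thermal enthalpy make up the other +3.2 kcal/mol of the correction. Across all classes, over 22,021 computed steps in which two molecules become one (none larger than 28 non-hydrogen atoms), +18.1 kcal/mol is the median correction, and from +16.1 kcal/mol to +19.7 kcal/mol lie four in five; a step of an unknown class can go by this: add 18.1 kcal/mol to its electronic reaction energy, give or take 2.0 kcal/mol. That count is mostly of cycloadditions, though, and a whole class of any kind can lie outside its margin, often at about 15 kcal/mol. Set apart as this class, 383 counted steps show a median correction of +18.2 kcal/mol, with +17.1 kcal/mol to +19.0 kcal/mol for four in five; this step lies under that range. To estimate the reaction energy in free energy of a further step of this class, add 18.2 kcal/mol to its electronic reaction energy and allow 1.1 kcal/mol (how far that range reaches from its median); what the margin covers is the correction's spread, not the error of a reaction energy. The coarser rule, worked on this step, gives -15.0 kcal/mol where the calculation has -16.3 kcal/mol: 1.3 kcal/mol apart, inside the coarser rule's margin of 2.0 kcal/mol. By the class's rule the estimate is -33.1 kcal/mol plus 18.2 kcal/mol, or -14.9 kcal/mol: a gap of 1.4 kcal/mol to the computed -16.3 kcal/mol, outside that rule's margin of 1.1 kcal/mol; the nearer estimate is the coarser one.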